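What are the bond changes and the barrier of the step `CC[N+:9](=[CH2:6])[O-:5].NC(=O)[CH:4]=[CH2:1]>>CC[N:9]1[CH2:6][CH2:1][C@@H:4](C(N)=O)[O:5]1`, and how far does that barrier differ between the settings of the calculation?

Two bonds have to be made, C6-C1 and O5-C4, and none has to be broken outright. C6-N9 drops to a single bond. C1-C4 drops to a single bond.

The partners are the nitrone `[CH2:6]=[N+:9]([O-:5])CC` and the acrylamide `[CH2:1]=[CH:4]C(N)=O`. In the nitrone, C6 is a methylene end doubly bonded to N9; N9 carries the ethyl group and a formal positive charge, and O5, singly bonded to N9, carries a formal negative charge. C6 and O5 are thus the two ends of a three-atom chain with N9 in the middle. In the acrylamide, C1 is the methylene end of the double bond and C4 is the carbon that bears the amide group. Each end of the chain meets one end of that double bond: C6 takes C1, and O5 takes C4.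

The product `CC[N:9]1[CH2:6][CH2:1][C@@H:4](C(N)=O)[O:5]1` has a five-membered ring that runs N9, C6, C1, C4, O5 and back to N9. The ring oxygen O5 therefore stands on the carbon that bears the amide group, and the two methylene carbons C6 and C1 are joined to each other. N9 is a neutral ring nitrogen with three single bonds: to C6, to O5 and to the ethyl group. The ethyl group stays on N9 and the amide group stays on C4, and neither group changes a bond of its own. C4 is a stereocentre in the product, drawn with one configuration.

The calculation places one saddle point on this step; its shape is endo, with the amide carbonyl group s-cis to the reacting C1-C4 double bond, and the reacting atoms form a ring of five atoms there. How high is the barrier to that saddle point?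

Energies are electronic, at B3LYP-D3(BJ)/def2-SVP; the barrier is counted from the complex of the two partners; each number in a solvent rests on single points at the gas-phase geometries and is set against the gas phase; 0.5 kcal/mol or less counts as about the same.

For this saddle point the calculation gives a barrier of 10.7 kcal/mol in the gas phase.

In acetonitrile the conductor-like model raises the barrier by 0.4 kcal/mol and SMD lowers it by 0.1 kcal/mol: both count as about the same as in the gas phase.

In toluene the conductor-like model raises the barrier by 0.2 kcal/mol and SMD leaves it unchanged to the tenth of a kcal/mol: both count as about the same as in the gas phase.

Between the two solvents in the conductor-like model the barrier differs by 0.2 kcal/mol, which counts as about the same.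

The charges are IAO charges.

The labelled atoms are C1 and C4 of the acrylamide and C6, N9 and O5 of the nitrone; at them C6-C1 forms, O5-C4 forms, C6-N9 drops to a single bond, C1-C4 drops to a single bond, and N9-O5 is drawn as a single bond on both sides of the reaction.

At the transition state the labelled atoms bear 0.25 e less charge, signs aside, than at the reactant end of the path.

Take 100 steps computed alike whose labelled atoms bear over 0.10 e less charge, signs aside, at the transition state: acetonitrile in the conductor-like model lowers the barrier in 31 of them, leaves it about the same in 36 and raises it in 33; this step is among the 36 with about the same barrier; in SMD acetonitrile leaves this step's barrier about the same.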